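The bonds to be made and broken, named by the labels of their atoms, can be read from `[BH3-:5][NH3+:7].C/[N:1]=[CH:3]/CCC#N>>[BH2:5][NH2:7].C[NH:1][CH2:3]CCC#N`. As drawn, from left to right, this step is a transfer of two hydrogens from an amine borane to an imine. In the amine borane `[BH3-:5][NH3+:7]`, boron B5 carries three hydrogens, H5 among them, and a formal negative charge; nitrogen N7 carries three hydrogens, H7 among them, and a formal positive charge. The imine `C/[N:1]=[CH:3]/CCC#N` has a methyl group on N1 and, on C3, one hydrogen and a chain of two methylene groups that ends in a cyano group. H7 passes from N7 to N1: H7-N7 breaks and H7-N1 forms. H5 passes from B5 to C3: B5-H5 breaks and H5-C3 forms. C3-N1 drops to a single bond. The products are `[BH2:5][NH2:7]`, uncharged, with two hydrogens on each of B5 and N7, and the amine `C[NH:1][CH2:3]CCC#N`, in which N1 bears the former H7 and C3 is a methylene carbon bearing the former H5. Every structure stays as optimised in the gas phase; a solvent model changes the energy alone; the level is B3LYP-D3(BJ)/def2-SVP throughout, and the kind of energy is electronic; each barrier stands above the separated molecules. This step's barrier stands at 5.5 kcal/mol in the gas phase and at 15.7 kcal/mol in a conductor-like polarizable continuum model of acetonitrile: a change of +10.2 kcal/mol. Across the 117 steps counted in this class, the shifts centre on a median of +9.4 kcal/mol, with eight of ten inside +6.9 kcal/mol to +11.1 kcal/mol; this step belongs to those counted and lies within that span. If a further step of this class is in question, add 9.4 kcal/mol to the value in the gas phase, and the result estimates that step's barrier in the conductor-like model of acetonitrile; the margin on that is 2.5 kcal/mol, the span's greatest distance from the median; the margin takes up the spread of the shift: how near a continuum model comes to a real solvent is another matter. For the step at hand, 5.5 kcal/mol plus 9.4 kcal/mol gives 14.9 kcal/mol, beside 15.7 kcal/mol computed in the conductor-like model of acetonitrile; the gap, 0.8 kcal/mol, lies inside the margin; with nothing added the gap would be 10.2 kcal/mol. With the geometries unchanged, a better level, ωB97M-V/def2-TZVP, gives this step a gas-phase barrier of 12.6 kcal/mol.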